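`CC/[CH:5]=[CH:9]/[CH:6]=[CH2:3].COC(=O)[CH:1]=[CH2:4]`

Bonds in this step: C3-C4 forms and C5-C1 forms; those are the two new single bonds. Inside the diene, C3-C6 drops to a single bond and C9-C5 drops to a single bond, while the middle bond C6-C9 rises to a double bond. In the acrylate, C4-C1 drops to a single bond. Nothing is cleaved outright.

The diene is `CC/[CH:5]=[CH:9]/[CH:6]=[CH2:3]`, with an ethyl group on C5 and an unsubstituted methylene end at C3. The alkene partner is `COC(=O)[CH:1]=[CH2:4]`, with the methyl ester group on C1 and a methylene end at C4. Joining them puts the ethyl-bearing carbon next to the ester-bearing carbon in the cyclohexene `CC[C@@H:5]1[CH:9]=[CH:6][CH2:3][CH2:4][C@H:1]1C(=O)OC`. At the saddle point the reacting atoms form a ring of six, the diene is s-cis, and the approach is exo.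

Note to self on the setup: saddle point and minima were optimised at B3LYP-D3(BJ)/def2-SVP, and every other level is a single point on those structures. How high is the barrier at the geometry's own level, and what does each other level make of it?

Convention for these notes: what follows is electronic energy at B3LYP-D3(BJ)/def2-SVP in the gas phase wherever nothing else is named, with each barrier counted from the separated molecules. For the step as optimised, the calculation finds a barrier of 8.7 kcal/mol in electronic energy above the separated molecules at B3LYP-D3(BJ)/def2-SVP in the gas phase. The product side comes out with a reaction energy of -44.3 kcal/mol in electronic energy between the separate, relaxed molecules of the two sides at B3LYP-D3(BJ)/def2-SVP in the gas phase.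

Now the other levels, one name at a time. What happens with the plain version of the same name? In electronic energy in the gas phase, the change from B3LYP-D3(BJ)/def2-SVP to B3LYP/def2-SVP//B3LYP-D3(BJ)/def2-SVP raises the barrier, counted from the separated molecules, by 10.2 kcal/mol. That single point has a barrier of 18.9 kcal/mol in electronic energy above the separated molecules at B3LYP/def2-SVP//B3LYP-D3(BJ)/def2-SVP in the gas phase, alongside a reaction energy of -34.7 kcal/mol in electronic energy between the separate, relaxed molecules of the two sides at B3LYP/def2-SVP//B3LYP-D3(BJ)/def2-SVP in the gas phase.

Next in my list, in electronic energy in the gas phase, the change from B3LYP-D3(BJ)/def2-SVP to PBE0-D3(BJ)/def2-SVP//B3LYP-D3(BJ)/def2-SVP lowers the barrier, counted from the separated molecules, by 1.8 kcal/mol. The number to remember there is a barrier of 6.9 kcal/mol in electronic energy above the separated molecules at PBE0-D3(BJ)/def2-SVP//B3LYP-D3(BJ)/def2-SVP in the gas phase.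

Then, in electronic energy in the gas phase, the change from B3LYP-D3(BJ)/def2-SVP to ωB97X-D/def2-SVP//B3LYP-D3(BJ)/def2-SVP raises the barrier, counted from the separated molecules, by 4.1 kcal/mol. Written out, this is a barrier of 12.8 kcal/mol in electronic energy above the separated molecules at ωB97X-D/def2-SVP//B3LYP-D3(BJ)/def2-SVP in the gas phase.

The remaining level also changes the basis set, and in electronic energy in the gas phase, the change from B3LYP-D3(BJ)/def2-SVP to M06-2X/def2-TZVP//B3LYP-D3(BJ)/def2-SVP raises the barrier, counted from the separated molecules, by 6.7 kcal/mol. Its single point yields a barrier of 15.4 kcal/mol in electronic energy above the separated molecules at M06-2X/def2-TZVP//B3LYP-D3(BJ)/def2-SVP in the gas phase.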